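A student asks: what does one fluorine on the end of the diene do to this ring closure with the aldehyde?

Start with the drawing. The fluoro member is `F/[CH:4]=[CH:2]/[CH:3]=[CH2:8].c1coc(C[CH:7]=[O:6])c1>>F[C@@H:4]1[CH:2]=[CH:3][CH2:8][C@@H:7](Cc2ccco2)[O:6]1`. The hydrogen member is the same reaction with `[CH2:8]=[CH:3][CH:2]=[CH2:4]` as the four-carbon partner, and `[O:6]=[CH:7]Cc1ccco1` is the aldehyde in both. Two bonds form: C8-C7 and C4-O6. The fluorine stands directly on C4, a carbon that gains a bond, and the hydrogen member has a hydrogen there. C8 is a plain methylene end in both members, and C7 carries the furylmethyl arm in both. C3-C2 gains double-bond character, while C4-C2, C8-C3 and C7-O6 drop to single bonds. The reacting atoms form a ring of six atoms, and both paths are exo.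

What could you expect from that alone? The forecaster reasoned that the aldehyde would be a weak partner and that the barrier would hang on how well the diene donates at its ends. The forecaster judged that fluorine would deactivate the whole diene by induction. It also expected some repulsion between the oxygen lone pairs and the fluorinated carbon C4. The forecaster concluded that the fluoro member would have the higher barrier and guessed a figure for the gap.

The level is ωB97M-V/def2-TZVP//B3LYP-D3(BJ)/def2-SVP in the gas phase, the energies are given in electronic energy and a barrier is counted from the separated molecules, unless something else is named. As to the order of the two members, the blind forecast that the hydrogen member would have the lower barrier does not hold: the barrier in electronic energy above the separated molecules at ωB97M-V/def2-TZVP//B3LYP-D3(BJ)/def2-SVP in the gas phase for the fluoro member, 20.7 kcal/mol, is lower than that for the hydrogen member, 24.7 kcal/mol. The blind forecast of 1.5 kcal/mol for the gap by which the hydrogen member would lie below the other, both barriers taken in electronic energy above the separated molecules at ωB97M-V/def2-TZVP//B3LYP-D3(BJ)/def2-SVP in the gas phase, came out 5.5 kcal/mol too large. Put as one number for the pair, the barrier in electronic energy above the separated molecules at ωB97M-V/def2-TZVP//B3LYP-D3(BJ)/def2-SVP in the gas phase of the fluoro member lies 4.0 kcal/mol below that of the hydrogen member.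

Now go to the two transition states. By bond order is meant the Wiberg bond order in the IAO basis, at B3LYP-D3(BJ)/def2-SVP. The fluorine stands on C4. The bond to ask about next is C4-O6, and then C8-C7. In the calculation, the two members are about the same in the C8-C7 distance, the C4-O6 distance and the mean share of their change in bond order that the two forming bonds have made, all at the transition state. Within the fluoro member, at the transition state of the fluoro member, C4-O6 is less advanced than C8-C7.

How evenly do the two forming bonds change in each member? The synchronicity at the transition state of the hydrogen member, 0.86, is larger than that at the transition state of the fluoro member, 0.79.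

And where does each reaction end? For the two products, the reaction energy in electronic energy between the separate, relaxed molecules of the two sides at ωB97M-V/def2-TZVP//B3LYP-D3(BJ)/def2-SVP in the gas phase for the fluoro member, -38.6 kcal/mol, is lower than that for the hydrogen member, -29.4 kcal/mol.

The barriers can also be read at the level of the geometries: the barrier in electronic energy above the separated molecules at B3LYP-D3(BJ)/def2-SVP in the gas phase for the fluoro member, 15.5 kcal/mol, is lower than that for the hydrogen member, 19.4 kcal/mol.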